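I start with what is drawn: `COC(OC)/[N:9]=[C:8](\C)[N:2](C)[C:6](C)=O>>COC(OC)[N:9](/[C:8](C)=[N:2]/C)[C:6](C)=O`. On the left, N2 carries a methyl group and an acetyl group, whose carbonyl carbon is C6. N2 is also singly bonded to C8. C8 carries a methyl group and a double bond to N9. N9 carries a dimethoxymethyl group. On the right, C6 stands on N9, while N2 keeps its methyl group and is doubly bonded to C8. So C6-N9 forms and C6-N2 breaks. N2-C8 rises to a double bond. C8-N9 drops to a single bond.

The step drawn here, read from left to right, is a 1,3-shift of an acyl group between the two nitrogens of an amidine.

How high is the saddle point between these two structures? And which number do I call its height, once several kinds of energy and several levels are open to me? How far does each choice move it?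

I need a convention before I quote anything. What follows is electronic energy at ωB97M-V/def2-TZVP on geometries from B3LYP-D3(BJ)/def2-SVP in the gas phase wherever nothing else is named, with each barrier counted from the reactant at its lowest located minimum. For this step the calculation finds a barrier of 29.3 kcal/mol in electronic energy above the reactant at its lowest located minimum at ωB97M-V/def2-TZVP//B3LYP-D3(BJ)/def2-SVP in the gas phase. That is my anchor.

Now I change the kind of energy, one term at a time. Zero-point energy is the vibrational energy that a molecule keeps even in its lowest vibrational state, and the bare electronic energy leaves it out. With that term in, I write down a barrier of 27.5 kcal/mol in electronic energy with zero-point energy above the reactant at its lowest located minimum at ωB97M-V/def2-TZVP//B3LYP-D3(BJ)/def2-SVP in the gas phase. Enthalpy comes next, with a barrier of 27.5 kcal/mol in enthalpy above the reactant at its lowest located minimum at ωB97M-V/def2-TZVP//B3LYP-D3(BJ)/def2-SVP in the gas phase. For free energy I note a barrier of 27.9 kcal/mol in free energy (harmonic, 1 atm) above the reactant at its lowest located minimum at ωB97M-V/def2-TZVP//B3LYP-D3(BJ)/def2-SVP in the gas phase. Now the low modes: their treatment after Grimme brings a barrier of 27.6 kcal/mol in free energy (low modes after Grimme, 1 atm) above the reactant at its lowest located minimum at ωB97M-V/def2-TZVP//B3LYP-D3(BJ)/def2-SVP in the gas phase. Then the standard state. The harmonic treatment carries a barrier of 27.9 kcal/mol in free energy (harmonic, 1 M) above the reactant at its lowest located minimum at ωB97M-V/def2-TZVP//B3LYP-D3(BJ)/def2-SVP in the gas phase. The treatment after Grimme carries a barrier of 27.6 kcal/mol in free energy (low modes after Grimme, 1 M) above the reactant at its lowest located minimum at ωB97M-V/def2-TZVP//B3LYP-D3(BJ)/def2-SVP in the gas phase.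

I run the same move at the level that made the geometry. Going from electronic energy to electronic energy with zero-point energy at B3LYP-D3(BJ)/def2-SVP in the gas phase lowers the barrier, counted from the reactant at its lowest located minimum, by 1.7 kcal/mol. Going from electronic energy to free energy (harmonic, 1 atm) at B3LYP-D3(BJ)/def2-SVP in the gas phase lowers the barrier, counted from the reactant at its lowest located minimum, by 1.3 kcal/mol. Going from electronic energy to free energy (low modes after Grimme, 1 atm) at B3LYP-D3(BJ)/def2-SVP in the gas phase lowers the barrier, counted from the reactant at its lowest located minimum, by 1.7 kcal/mol.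

Next I hold the structures still and change the level. Keeping the structures of the saddle point and of the minima on both sides as B3LYP-D3(BJ)/def2-SVP gave them, the barrier in electronic energy above the reactant at its lowest located minimum in the gas phase is 27.6 kcal/mol at B3LYP-D3(BJ)/def2-SVP, 31.3 kcal/mol at M06-2X/6-31G(d), 26.9 kcal/mol at PBE0-D3(BJ)/def2-TZVP, 28.5 kcal/mol at ωB97X-D/def2-TZVP and 29.3 kcal/mol at ωB97M-V/def2-TZVP.

I want each of these against the level of the geometry, so I take them one at a time. In electronic energy in the gas phase, the change from B3LYP-D3(BJ)/def2-SVP to M06-2X/6-31G(d)//B3LYP-D3(BJ)/def2-SVP raises the barrier, counted from the reactant at its lowest located minimum, by 3.8 kcal/mol. In electronic energy in the gas phase, the change from B3LYP-D3(BJ)/def2-SVP to PBE0-D3(BJ)/def2-TZVP//B3LYP-D3(BJ)/def2-SVP moves the barrier, counted from the reactant at its lowest located minimum, by 0.7 kcal/mol, which counts as about the same. In electronic energy in the gas phase, the change from B3LYP-D3(BJ)/def2-SVP to ωB97X-D/def2-TZVP//B3LYP-D3(BJ)/def2-SVP moves the barrier, counted from the reactant at its lowest located minimum, by 0.9 kcal/mol, which counts as about the same.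

Where does the step lead? The step shows a reaction energy of 7.2 kcal/mol in electronic energy between the minima at the two ends of the path at B3LYP-D3(BJ)/def2-SVP in the gas phase. It shows a reaction energy of 7.4 kcal/mol in electronic energy between the minima at the two ends of the path at ωB97M-V/def2-TZVP//B3LYP-D3(BJ)/def2-SVP in the gas phase.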